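`CCC(=O)/[C:11]([CH:7]=[CH2:9])=[CH:8]/[CH:10]=[CH:2]\[CH3:1]>>CCC(=O)[C:11](=[CH:7]/[CH3:9])/[CH:8]=[CH:10]\[CH:2]=[CH2:1]`

`CC(C)(C)O/[C:11]([CH:7]=[CH2:9])=[CH:8]/[CH:10]=[CH:2]\[CH3:1]>>CC(C)(C)O[C:11](=[CH:7]/[CH3:9])/[CH:8]=[CH:10]\[CH:2]=[CH2:1]`

One class holds both reactions shown: taken from left to right as drawn, either one is a [1,7]-sigmatropic hydrogen shift.

The single change between the two structures is the group on C11: the propanoyl member carries a propanoyl group there, joined through its carbonyl carbon, and the tert-butoxy member carries a tert-butoxy group, joined through its ether oxygen. On the left-hand side of each reaction stands an open carbon chain, running through C1, C2, C10, C8, C11, C7 and C9 in that order. Its double bonds are C2-C10, C8-C11 and C7-C9; C1 is a methyl end that carries H1, and C9 is a methylene end. On the right-hand side stands the same chain with the double bonds C1-C2, C10-C8 and C11-C7; there C1 is a methylene end, and C9 is a methyl end that carries the former H1. For both reactions, H1-C9 is the new bond of the right-hand side, and H1-C1 is lost. On each side the group sits on C11, an atom whose bonds to C7 and C8 change. C7 is the one atom between C11 and C9, while C8, C10 and C2 stand between C11 and C1.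

Either member's reaction energy is a difference between the reactant and the product, each at its lowest located minimum: right-hand side less left-hand side; the reaction energies compared come from the single level B3LYP-D3(BJ)/def2-SVP, for the gas phase; the structures of reactants and products were optimised once, at B3LYP-D3(BJ)/def2-SVP, and their harmonic frequencies come from that level too; two reaction energies within 1.0 kcal/mol of each other are too close to call; otherwise the more negative one is named as the lower; the conditions behind a free energy are an ideal gas at 1 atm for each molecule, and 298.15 K.

In electronic energy the reaction energy of the propanoyl member is -1.5 kcal/mol and that of the tert-butoxy member 0.9 kcal/mol; the two differ by 2.4 kcal/mol, with the propanoyl member the lower.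

In free energy, -1.2 kcal/mol is computed as the reaction energy of the propanoyl member, 1.5 kcal/mol as that of the tert-butoxy member; the propanoyl member's reaction energy is the lower of the two, by 2.7 kcal/mol.

Run the tert-butoxy member's reaction forwards and the propanoyl member's backwards, on paper: the energy of that exchange is the tert-butoxy member's reaction energy less the propanoyl member's.

Between electronic energy and free energy the shifts in reaction energy are +0.3 kcal/mol for the propanoyl member, +0.6 kcal/mol for the tert-butoxy member; the difference was +2.4 kcal/mol and becomes +2.7 kcal/mol: a change of 0.3 kcal/mol.

Within the class (140 counted pairs from 63 reactions), signs aside, the median is 0.3 kcal/mol for a reaction energy's shift and 0.5 kcal/mol for a difference's change, and 0.8 kcal/mol bounds the change in eight pairs out of ten; a lower member is named in electronic energy in 90 pairs; in free energy that member stays lower in 80, gives way in none, and the call is too close in 10; this pair was itself counted.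

Looking ahead to the next pair of this class, take the difference as it stands in electronic energy and use that value in free energy: eight pairs out of ten stay within 0.8 kcal/mol; in 80 of the 90 ranked pairs the lower member stays the same; here the difference is no steadier than a single reaction energy, whose median shift is 0.3 kcal/mol against 0.5 kcal/mol; agreement between the two settings is counted; the accuracy of the harmonic treatment is a separate matter.

For this pair the rule is off by 0.3 kcal/mol, a miss within the 0.8 kcal/mol that covers eight pairs in ten; in electronic energy as in free energy, the lower reaction energy belongs to the propanoyl member.

How often such an estimate holds was counted on some computed cases of the class; for further cases it may hold less often.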